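`CO[CH:1]=[C:3]=O.COC(C)=[C:7]=[O:5]`

The forecaster pictured the two ketenes meeting at one transition state, with C1 and C7 joining well ahead of the bond between C3 and O5.

The step drawn here, read from left to right, is a [2+2] cycloaddition of two ketenes to a 4-alkylidene beta-lactone (the diketene type).

Partner A is `CO[CH:1]=[C:3]=O`, which bears C1 and C3, and partner B is `COC(C)=[C:7]=[O:5]`, which bears O5 and C7. C1 carries a methoxy group and a hydrogen. C7 stands next to the carbon that carries a methoxy group and a methyl group. The drawn product holds a four-membered lactone ring with an exocyclic double bond. In that product C7 is a ring atom, doubly bonded to the outer carbon with both groups, and C3 keeps its outer oxygen as a carbonyl group. C1-C7 and C3-O5 are the new bonds.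

What should the bonds look like at the top of the climb? The forecaster reasoned that the methyl and methoxy groups of partner B would push C7 toward partner A. It thought that O5 would close the ring only as charge built on C3. It expected C1-C7 to be on its way to a single bond and C3-O5 to stay long. The forecaster concluded that the transition state would be central on the way from the separated partners to the closed ring.

What should the climb cost? The forecaster argued that the methoxy group on C1 would make partner A electron-rich as well. It reasoned that a pairing of two electron-rich partners would weaken the donor-acceptor matching between them and would add to the barrier. The forecaster assumed that the loss of translational and rotational freedom would already be paid in the complex.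

Now the height of the climb. Barriers are counted from the complex of the two partners; unless something else is named they are given in free energy (low modes after Grimme, 1 atm), in the gas phase, at ωB97M-V/def2-TZVP//B3LYP-D3(BJ)/def2-SVP. On the geometries optimised at B3LYP-D3(BJ)/def2-SVP, the saddle point's and those of the minima on both sides, the barrier in free energy (low modes after Grimme, 1 atm) above the complex of the two partners in the gas phase comes to 17.5 kcal/mol at B3LYP-D3(BJ)/def2-SVP, 16.1 kcal/mol at B3LYP/6-31G(d), 14.1 kcal/mol at PBE0-D3(BJ)/def2-TZVP, 20.2 kcal/mol at ωB97X-D/def2-SVP and 17.6 kcal/mol at ωB97M-V/def2-TZVP. The blind forecast of 28.0 kcal/mol for the barrier in free energy (low modes after Grimme, 1 atm) above the complex of the two partners at ωB97M-V/def2-TZVP//B3LYP-D3(BJ)/def2-SVP in the gas phase was 10.4 kcal/mol too high.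

How much does the whole step release? For the path from end to end the calculation has a -40.9 kcal/mol reaction energy in free energy (low modes after Grimme, 1 atm) between the minima at the two ends of the path at ωB97M-V/def2-TZVP//B3LYP-D3(BJ)/def2-SVP in the gas phase.

What goes into reaching the saddle point? One part of the bill is 10.1 kcal/mol of electronic energy to distort partner A into its transition-state shape at B3LYP-D3(BJ)/def2-SVP in the gas phase. The other part is 11.1 kcal/mol of electronic energy to distort partner B into its transition-state shape at B3LYP-D3(BJ)/def2-SVP in the gas phase. Against these stands an electronic interaction energy of -12.7 kcal/mol between the two distorted partners at the transition state at B3LYP-D3(BJ)/def2-SVP in the gas phase.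

Which orbitals face each other? Partner A brings the HOMO of partner A at -5.7 eV at B3LYP-D3(BJ)/def2-SVP and the LUMO of partner A at -1.7 eV at B3LYP-D3(BJ)/def2-SVP. Partner B brings the HOMO of partner B at -5.4 eV at B3LYP-D3(BJ)/def2-SVP and the LUMO of partner B at -1.4 eV at B3LYP-D3(BJ)/def2-SVP. The gap from the HOMO of partner B to the LUMO of partner A at B3LYP-D3(BJ)/def2-SVP, 3.7 eV, is smaller than the gap from the HOMO of partner A to the LUMO of partner B at B3LYP-D3(BJ)/def2-SVP, 4.2 eV.

Which way does charge move? The bond orders are of Wiberg's kind, in the IAO basis and the charges are IAO charges, at B3LYP-D3(BJ)/def2-SVP. Partner A has given up 0.24 e of charge at the transition state, and partner B has taken up 0.24 e of charge at the transition state. The oxygen of partner B goes from O5 with a charge of -0.28 e at the reactant end of the path to O5 with a charge of -0.41 e at the transition state.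

What do the forming bonds measure? The yardstick is the finished ring, with C1-C7 measuring 1.52 Å at the product end of the path and C3-O5 measuring 1.39 Å. The optimised saddle point has C1-C7 measuring 2.13 Å at the transition state. The forecast of 2.15 Å for C1-C7 was 0.02 Å too long, which counts as a hit. The other side of the ring shows C3-O5 measuring 2.28 Å. The forecast of 2.45 Å for C3-O5 was 0.17 Å too long.

How far along the path does the saddle point stand? Its structure carries C1-C7 with a bond order of 0.29 and C3-O5 with a bond order of 0.15. The two bonds of the ketene units stand at C1-C3 with a bond order of 1.36 and C7-O5 with a bond order of 1.63. C1-C7 has covered 30% of the way to its product bond order, and C3-O5 has covered 14% of the way to its product bond order. The two forming bonds have made 22% of their change in bond order on average. The blind forecast that the transition state would be central does not hold: this is an early transition state.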